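The groups at the reacting atoms can be read from the drawing: `C/[N+:7]([O-:8])=[CH:4]/C#N.CCN(C)[C:3]#[N:5]>>CCN(C)[C:3]1=[N:5][C@H:4](C#N)[N:7](C)[O:8]1`.

The step drawn here, read from left to right, is a 1,3-dipolar cycloaddition of a nitrone to a nitrile.

What does the nitrone carry at its reacting atoms? C4 bears one hydrogen and a cyano group and is double-bonded to N7. N7 bears a methyl group and O8. The positive formal charge stands on N7, the negative one on O8.

What does the nitrile carry? C3 is triple-bonded to N5, and its one further substituent is an amino nitrogen with a methyl group and an ethyl group.

Which bonds are new on the right, and which are gone? Two bonds form: C4-N5 joins the carbon of the nitrone to the nitrogen of the nitrile, and O8-C3 joins the oxygen of the nitrone to the carbon of the nitrile. No bond of the left side is gone as drawn. C4-N7 drops to a single bond, and N5-C3, triple on the left, stands double on the right.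

What is the product? It is one molecule with a ring of five atoms: C3, N5, C4, N7 and O8. It carries no formal charges. C4 is drawn as a stereocentre, bonded to hydrogen, the cyano group, N5 and N7.

The two levels differ in how the energy is computed, not in the structures: the geometries are those of B3LYP-D3(BJ)/def2-SVP; each reaction energy is taken between the separate, relaxed molecules of the two sides; all energies are electronic energies in the gas phase.

For this step the calculation gives a reaction energy of -26.4 kcal/mol at B3LYP/def2-SVP and of -32.2 kcal/mol at B3LYP-D3(BJ)/def2-SVP: a shift of -5.8 kcal/mol.

Within the class, over 67 counted steps, the same change of level shifts the reaction energy by -5.8 kcal/mol in the median, by -6.9 kcal/mol to -4.8 kcal/mol in eight of ten; among those counted, this step lies inside that span.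

For a further step of this class, take 5.8 kcal/mol off the value at B3LYP/def2-SVP, and the result estimates that step's reaction energy at B3LYP-D3(BJ)/def2-SVP, give or take 1.1 kcal/mol (how far that span reaches from its median); the margin tells how well the one level can stand in for the other in this class, not how accurate either is.

Worked on this step, -26.4 kcal/mol less 5.8 kcal/mol makes -32.2 kcal/mol: the value at B3LYP-D3(BJ)/def2-SVP, to the tenth.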